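Read as drawn, the reaction `CC(=O)OC[C:6]#[C:4][CH2:8][B:9]1OCCO1.[CH2:7]=[O:3]>>CC(=O)OC[C:6](=[C:4]=[CH2:8])[CH2:7][O:3][B:9]1OCCO1` places a group at each end of the triple bond C6-C4: C6 bears the methylene of an acetate ester, and C4 bears C8, a methylene that carries boron. The step drawn here, read from left to right, is a propargylboration of an aldehyde, in which the far end of the triple bond takes the carbonyl carbon over a ring of six. The left side holds two molecules. One is the alkyne `CC(=O)OC[C:6]#[C:4][CH2:8][B:9]1OCCO1`, at once an acetate ester and a boronic ester, with B9 attached to C8. The ring on boron has five atoms, two of them oxygen. The other is formaldehyde, `[CH2:7]=[O:3]`, with C7 as its carbonyl carbon and O3 as its oxygen. The right side holds one molecule, `[CH2:8]=[C:4]=[C:6]([CH2:7][O:3][B:9]1OCCO1)COC(C)=O`, an allene in which C6, C4 and C8 stand in a row and C8 is the methylene end. Two bonds are new on the product side: C6-C7 joins the former carbonyl carbon to the alkyne carbon that bears the ester arm, and B9-O3 joins boron to the former carbonyl oxygen. One bond is gone, C8-B9, and with it the link between boron and carbon. On the right, boron is bound to oxygen alone. The drawn order of other bonds differs between the two sides as well. C6-C4 is triple on the left and double on the right, C4-C8 rises to a double bond, and O3-C7 drops to a single bond. C7 is a methylene between C6 and O3 in the product.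

Throughout this class two molecules become one; both reaction energies are taken between the separate, relaxed molecules of the two sides, the reactant side's energy being taken off the product side's; everything here is at B3LYP-D3(BJ)/def2-SVP in the gas phase, the geometries and harmonic frequencies too. The correction of this step is +4.9 kcal/mol: its reaction energy is -55.9 kcal/mol in electronic energy and -51.0 kcal/mol with zero-point energy. Zero-point energy is what vibrations hold even at absolute zero, and the correction is its change from the reactant side to the product side; one molecule made from two has more vibrations than the two had together. For the 30,156 computed steps of whatever class in which two molecules become one, the largest with 28 non-hydrogen atoms, the corrections centre on a median of +4.5 kcal/mol, with four in five between +3.4 kcal/mol and +5.6 kcal/mol; for a step whose class is not counted, that gives the rule by the count of molecules: electronic reaction energy plus 4.5 kcal/mol, margin 1.1 kcal/mol. That margin comes from the classes counted, most of them cycloadditions, and holds less often outside them. +3.8 kcal/mol is the median correction of 48 counted steps of this one class; four in five of them lie from +3.1 kcal/mol to +4.3 kcal/mol; this step lies over that range. The reaction energy with zero-point energy of a further step of this class is estimated as its electronic reaction energy plus 3.8 kcal/mol, the margin being 0.7 kcal/mol, and at least four in five of the counted corrections lie that near the median; the margins told here describe the correction's spread, not the reaction energy's accuracy. On this step, by the count of molecules alone, -55.9 kcal/mol plus 4.5 kcal/mol gives -51.4 kcal/mol, which lies 0.4 kcal/mol from the computed -51.0 kcal/mol: inside the count's margin of 1.1 kcal/mol. By the class's rule the estimate is -55.9 kcal/mol plus 3.8 kcal/mol, or -52.1 kcal/mol: a gap of 1.1 kcal/mol to the computed -51.0 kcal/mol, outside that rule's margin of 0.7 kcal/mol; of the two the rule by the count of molecules lands nearer.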